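Two bonds have to be made in `CC[C:2]#[N+:4][CH2-:5].COC[C:6]#[C:1]C>>CC[C:2]1=[N:4][CH2:5][C:6](COC)=[C:1]1C`: C2-C1 and C5-C6. Nothing is drawn as broken outright. C1-C6 and C2-N4 are drawn triple on the left and double on the right, and the new bonds tie the chain of C2, N4 and C5 to the two carbons C1 and C6. The product carries a five-membered ring, with an ethyl group, a methyl group and a methoxymethyl group on its carbons.

As drawn, from left to right, this step is a 1,3-dipolar cycloaddition of a nitrile ylide to an alkyne.

What does a sceptic need to know about this step? How high is the saddle point between the two sides, and how much of that figure belongs to the level at which it was worked out? Does the reaction energy stay put from level to level?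

Start with what all the numbers rest on. The saddle point and the minima on both sides were optimised at B3LYP-D3(BJ)/def2-SVP in the gas phase, and every other level met here is a single point on those geometries. Unless the sentence names something else, read every energy as electronic energy at B3LYP-D3(BJ)/def2-SVP in the gas phase and every barrier as measured from the separated molecules. The climb from the two reactants to the saddle point is the first thing to ask for. The calculation gives a 6.0 kcal/mol barrier at B3LYP-D3(BJ)/def2-SVP in the gas phase, in electronic energy, above the separated molecules. And the two sides? Between them stands a -92.7 kcal/mol reaction energy at B3LYP-D3(BJ)/def2-SVP in the gas phase, in electronic energy, between the separate, relaxed molecules of the two sides.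

Now the first test. What remains of that barrier when the same geometries are taken at the level that leaves out the dispersion term? A single point there yields a 12.6 kcal/mol barrier at B3LYP/def2-SVP//B3LYP-D3(BJ)/def2-SVP in the gas phase, in electronic energy, above the separated molecules. At B3LYP-D3(BJ)/def2-SVP, in electronic energy, the D3(BJ) dispersion term lowers the barrier, counted from the separated molecules, by 6.6 kcal/mol. The reaction energy has to be asked for as well, on the same geometries. The same single points yield a -84.2 kcal/mol reaction energy at B3LYP/def2-SVP//B3LYP-D3(BJ)/def2-SVP in the gas phase, in electronic energy, between the separate, relaxed molecules of the two sides.

One level is left, and it changes both the functional and the basis set. What does it say of this one saddle point? Its single point comes to a 6.4 kcal/mol barrier at M06-2X/6-31G(d)//B3LYP-D3(BJ)/def2-SVP in the gas phase, in electronic energy, above the separated molecules. Going from B3LYP-D3(BJ)/def2-SVP to M06-2X/6-31G(d)//B3LYP-D3(BJ)/def2-SVP, in electronic energy in the gas phase, moves the barrier, counted from the separated molecules, by 0.4 kcal/mol: the two values count as about the same. A last question concerns the two sides of the step. On these geometries, the calculation arrives at a -98.9 kcal/mol reaction energy at M06-2X/6-31G(d)//B3LYP-D3(BJ)/def2-SVP in the gas phase, in electronic energy, between the separate, relaxed molecules of the two sides.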